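`O=S(=O)(c1ccc(Oc2ccccc2)cc1)[NH:8][C@@H]1[C@@H](S)[CH2:4][N:2]([C:7]([NH2:3])=[O:5])[CH2:6]1`

The bond C7-N2 is the axis of the motion in `O=S(=O)(c1ccc(Oc2ccccc2)cc1)[NH:8][C@@H]1[C@@H](S)[CH2:4][N:2]([C:7]([NH2:3])=[O:5])[CH2:6]1`. What happens here is a turn about the bond from carbon to nitrogen in a urea. At one end of the axis, C7 carries the carbonyl oxygen O5 and the amino nitrogen N3, which bears the hydrogen H3. At the other end, N2 belongs to a pyrrolidine ring and is bonded to the ring methylene carbons C4 and C6. C6 leads to the ring carbon bearing the sulfonamide nitrogen, whose hydrogen is H8. That nitrogen is joined through a sulfonyl group to a benzene ring with a phenoxy group at the para position. C4 leads to the ring carbon bearing the thiol, and the thiol and sulfonamide groups sit on neighbouring ring carbons. Behind both geometries and energies stands a neural network potential, OrbMol v2. The drawing leaves several matters open. Which ring carbon lies on the side of O5 at each stage? Does N2 stay flat during the turn, or does it fold at the top? What happens to the bonds around C7? Does H8 come near the carbonyl oxygen on the way? How much energy does the passage cost, and do the two minima differ?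

C6 and C4 trade places: C6 is on the side of O5 in the first minimum, C4 in the second minimum. At the transition state C6 and C4 straddle the carbonyl plane and lean toward O5. At the transition state the dihedral angle O5-C7-N2-C6 comes to 60°; it is about -10° in the first minimum and about 165° in the second minimum. The torsion angle O5-C7-N2-C4 is about -170° in the first minimum, -60° in the transition structure and about 5° in the second minimum. C7-N2 passes from 1.37 Å in the first minimum to 1.44 Å at the saddle point and to 1.37 Å in the second minimum, and the angle sum at N2 goes from 358° in the first minimum to about 330° at the saddle and to 358° in the second minimum. At the transition state C7-N3 comes to 1.35 Å; it is 1.38 Å in the first minimum and 1.38 Å in the second minimum. C7-O5 keeps the value 1.22 Å from start to end. The departure from flat about N3-C7 moves from about 15° in the first minimum to about 0° in the transition state and to about 15° in the second minimum. The contact H8···O5 goes from 4.1 Å through 2.1 Å at the transition state to 4.2 Å. OrbMol v2 imitates ωB97M-V/def2-TZVPD. The energies belong to the same calculation as these geometries. The measure is gas-phase electronic energy, from the starting form. The passage over the top requires a barrier of 6.7 kcal/mol. The path started from one initial conformer. The end lies at 0.3 kcal/mol against the start, which counts as level. Only one of the two ways over the top was followed.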